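The ethyl member: `CC/[CH:4]=[CH:3]/[O:7][CH2:1]/[CH:9]=[CH:5]/C>>CC[C@@H:4]([C@H:5](C)[CH:9]=[CH2:1])[CH:3]=[O:7]`. The methoxy member: `CO/[CH:4]=[CH:3]/[O:7][CH2:1]/[CH:9]=[CH:5]/C>>CO[C@H:4]([C@@H:5](C)[CH:9]=[CH2:1])[CH:3]=[O:7]`.

The two reactions shown share their class: either one, taken from left to right as drawn, is a Claisen-type [3,3]-sigmatropic rearrangement of an allyl vinyl or allyl aryl ether, sulfide or amine.

Both reactions are built on one labelled chain, C4, C3, O7, C1, C9, C5, and C5 carries a methyl group on each side. The left-hand side of the ethyl member and of the methoxy member is a single open-chain ether: O7 joins C3, which is double-bonded to C4, and the methylene carbon C1, whose neighbour C9 is double-bonded to C5. The right-hand side is a single open-chain aldehyde with a terminal vinyl group. It has a new single bond, C4-C5, and O7-C1 is gone. C3-O7 rises to a double bond, the carbonyl of the aldehyde, and C1-C9 rises to a double bond; C4-C3 and C9-C5 each drop to a single bond. The one group changed is the ethyl group of the ethyl member, a methoxy group in the methoxy member. On the left-hand side it sits on C4, an atom whose bonds change. On the right-hand side it again sits on C4, the atom now joining C3 and C5.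

Lower means more negative or less positive, and a lower member is named only where the two differ by more than 1.0 kcal/mol; right-hand side less left-hand side, taken between the reactant and the product, each at its lowest located minimum: that is either member's reaction energy; the structures of reactants and products were optimised once, at B3LYP-D3(BJ)/def2-SVP, and both levels use them; the four reaction energies are electronic energies, computed for the gas phase. At B3LYP-D3(BJ)/def2-SVP, -12.6 kcal/mol is computed as the reaction energy of the ethyl member, -14.7 kcal/mol as that of the methoxy member; the two differ by 2.1 kcal/mol, with the methoxy member the lower. Taken at ωB97M-V/def2-TZVP, the reaction energy is -14.8 kcal/mol in the ethyl member's case and -17.7 kcal/mol in the methoxy member's; the methoxy member's reaction energy is the lower of the two, by 2.9 kcal/mol. The methoxy member's reaction energy less the ethyl member's equals the energy of an exchange on paper, in which the methoxy member's reaction runs forwards and the ethyl member's backwards. The step from B3LYP-D3(BJ)/def2-SVP to ωB97M-V/def2-TZVP changes the reaction energy of the ethyl member by -2.2 kcal/mol and that of the methoxy member by -3.0 kcal/mol; the difference was -2.1 kcal/mol and becomes -2.9 kcal/mol: a change of 0.8 kcal/mol. The count for this class covers 1,459 pairs built from 1,490 reactions: the median sizes are 1.1 kcal/mol for the shift of a reaction energy and 0.7 kcal/mol for the change of a difference; in eight pairs out of ten the change stays at 1.5 kcal/mol or less; ranking is possible at B3LYP-D3(BJ)/def2-SVP for 1,071 pairs: at ωB97M-V/def2-TZVP the ranking comes out the same in 929, opposite in 1, too close to call in 141; that count includes this pair. Looking ahead to the next pair of this class, the difference at ωB97M-V/def2-TZVP can be put equal to the one at B3LYP-D3(BJ)/def2-SVP, a rule that is off by 1.5 kcal/mol or less eight times out of ten; the ranking is kept in 929 of 1,071 ranked pairs; for a single reaction energy the median shift is 1.1 kcal/mol, above the difference's 0.7 kcal/mol yet under two times that; the accuracy of either level is not what these counts test. This pair: a change of 0.8 kcal/mol in the difference, within the 1.5 kcal/mol that covers eight pairs in ten; at B3LYP-D3(BJ)/def2-SVP as at ωB97M-V/def2-TZVP, the lower reaction energy belongs to the methoxy member.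

How often such an estimate holds was counted on some computed cases of the class; for further cases it may hold less often.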